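Which groups sit at the reacting atoms of `FC(F)(F)[C:3]#[N+:1][O-:6].c1coc([C:5]#[N:4])n1>>FC(F)(F)[c:3]1[n:1][o:6][c:5](-c2ncco2)[n:4]1`? The left side holds two molecules. In `[O-:6][N+:1]#[C:3]C(F)(F)F` a trifluoromethyl group sits on C3, which is joined to N1 by a triple bond; N1 carries a formal positive charge and O6 a formal negative one. In `[N:4]#[C:5]c1ncco1` the cyano group is attached to an oxazole ring through its carbon C5, and N4 is the cyano nitrogen.

The step drawn here, read from left to right, is a 1,3-dipolar cycloaddition of a nitrile oxide to a cyano group.

What stands on the right side? The product `FC(F)(F)c1noc(-c2ncco2)n1` is one molecule, an oxadiazole. Its five-membered ring carries the trifluoromethyl group on one ring carbon and the oxazole ring on the other.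

Which bonds are new? Two bonds form. C3-N4 forms between the carbon of the nitrile oxide and the cyano nitrogen, and O6-C5 forms between the oxygen of the nitrile oxide and the cyano carbon.

Which bonds are gone? As drawn, no bond between the labelled atoms breaks. C3-N1 and N4-C5 are each drawn triple on the left side and double in the new ring. The formal charges on N1 and O6 are gone on the right side.

Geometries, harmonic frequencies and energies are all computed at B3LYP-D3(BJ)/def2-SVP in the gas phase; a reaction energy here is the product side's energy less the reactant side's, taken between the separate, relaxed molecules of the two sides; the class is one in which two molecules become one.

This step has an electronic reaction energy of -59.6 kcal/mol; with zero-point energy it stands at -55.8 kcal/mol: a correction of +3.8 kcal/mol.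

Every vibration keeps some energy even at absolute zero, its zero-point energy; where two molecules join, part of their translation and rotation turns into new vibrations, which add to the product side's zero-point energy.

Across all classes, over 22,029 computed steps in which two molecules become one (none larger than 28 non-hydrogen atoms), +4.5 kcal/mol is the median correction, and from +3.4 kcal/mol to +5.6 kcal/mol lie four in five; for a step whose class is not counted, that gives: electronic reaction energy plus 4.5 kcal/mol, margin 1.1 kcal/mol. That count is mostly of cycloadditions, though, and a whole class of any kind can lie outside its margin.

Among 66 counted steps of this class the median correction is +4.1 kcal/mol; +3.7 kcal/mol to +5.3 kcal/mol holds four in five; this step's own correction lies inside that range.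

The class's rule gives a further step's reaction energy with zero-point energy as its electronic reaction energy plus 4.1 kcal/mol, give or take 1.2 kcal/mol, that range's farthest reach from its median; the margins told here describe the correction's spread, not the reaction energy's accuracy.

For this step the count of molecules alone leads to -55.1 kcal/mol, the calculation to -55.8 kcal/mol: a gap of 0.7 kcal/mol, inside the count's margin of 1.1 kcal/mol.

With the class's median instead, -59.6 kcal/mol plus 4.1 kcal/mol makes -55.5 kcal/mol, 0.3 kcal/mol away from the computed -55.8 kcal/mol, inside the class's margin of 1.2 kcal/mol; on this step the class's rule is the closer of the two.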